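`CC(N)([CH:10]=[O:2])[CH3:12]>>CC1(N)[CH:10]([OH:2])[CH2:12]1` is the first reaction, and `[H]/[N:3]=[C:11](/O)C[N:7](C)[CH:1]=C>>C=[CH:1][NH:3][C:11]1(O)C[N:7]1C` is the second reaction. Each drawing runs from one open-chain molecule to one molecule with a three-membered ring, and no atom on either side carries a formal charge.

The first reaction starts from a small aldehyde. Its central carbon is quaternary and bears four groups: an amino group, two methyl groups and the aldehyde group, whose carbon is C10 and whose oxygen is O2. One of the two methyl groups is marked: its carbon is C12, and H12 is one of the three hydrogens on it. The molecule holds six heavy atoms, namely four carbons, one nitrogen and one oxygen. Nine bonds to hydrogen can be counted on it: six on the two methyl groups, two on the amino nitrogen and one on C10. Four bonds change on the way to the product. C12-H12 breaks, and H12 goes over to the oxygen of the aldehyde group, where O2-H12 forms. C12-C10 forms, and the marked methyl carbon is now tied to the aldehyde carbon as well as to the quaternary carbon. C10-O2 drops to a single bond. The product holds a ring of three carbons: the quaternary carbon, C10 and C12. Of the three ring bonds, two were present at the start, those from the quaternary carbon to C10 and to C12; the third, C12-C10, is a new bond. C10 now bears a hydroxyl group and one hydrogen, and C12 has become a ring methylene with two hydrogens. The amino group and the unmarked methyl group are untouched on the quaternary carbon. Nine bonds to hydrogen are counted in the product as well, with H12 now on oxygen. What is there at the end that was absent at the start is the ring and the hydroxyl group; the aldehyde group is gone. At the saddle point the reacting atoms C10, O2, H12 and C12 form a ring of four atoms in the calculation. Each barrier is counted from the minimum at the reactant end of the path; all stand at ωB97M-V/def2-TZVP on geometries from B3LYP-D3(BJ)/def2-SVP in the gas phase. A frequency calculation at B3LYP-D3(BJ)/def2-SVP gives the zero-point and thermal terms; the temperature is 298.15 K. The first reaction's barrier in kcal/mol: electronic energy 87.6; with zero-point energy 84.0; enthalpy 83.5; free energy (harmonic, 1 atm) 85.0; free energy (low modes after Grimme, 1 M) 84.7.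

The second reaction starts from a tertiary amine with eight heavy atoms: five carbons, two nitrogens and one oxygen. N7 bears a methyl group, a vinyl group attached through C1, and a methylene group. The methylene group leads on to C11, which carries a hydroxyl group and a double bond to N3, and N3 carries one hydrogen. Ten bonds to hydrogen can be counted: three on the methyl group, two on the methylene group, three on the vinyl group, one on the hydroxyl oxygen and one on N3. Four bonds change here too. N7-C1 breaks, and the vinyl group leaves the amine nitrogen. C1-N3 forms, and the vinyl group stands on the other nitrogen. N7-C11 forms, and the ring closes. C11-N3 drops to a single bond. The product holds a three-membered ring of N7, the methylene carbon and C11. Of its three ring bonds, two were present at the start, those on either side of the methylene carbon; the third, N7-C11, is a new bond. N7 keeps its methyl group, C11 keeps its hydroxyl group and is now bonded to oxygen and two nitrogens, and N3 bears its hydrogen and the vinyl group. Every hydrogen stays on the atom that held it, and the ten bonds to hydrogen are counted at both ends. The carbon-carbon double bond of the vinyl group stands in both drawings. At the saddle point the reacting atoms N7, C11, N3 and C1 form a ring of four atoms. The second reaction's barrier in kcal/mol: electronic energy 87.5; with zero-point energy 84.9; enthalpy 84.4; free energy (harmonic, 1 atm) 86.2; free energy (low modes after Grimme, 1 M) 85.7.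

The two drawings share a plan. In each, a double bond from carbon to a heteroatom drops to a single bond, and the carbon of that double bond becomes a member of a new three-membered ring. In each, one double bond of the reactant is given up and one ring is gained, and an atom or group travels to the heteroatom of that double bond. The plan is carried out with different parts. The traveller is a hydrogen in the first reaction, moving from carbon to oxygen, and a vinyl group in the second reaction, moving from nitrogen to nitrogen. The new ring consists of carbons alone in the first reaction and holds a nitrogen in the second reaction. The bonds that form are one carbon-carbon and one oxygen-hydrogen bond in the first reaction and two carbon-nitrogen bonds in the second reaction. A move of the standard state from 1 atm to 1 M changes neither free-energy barrier: one species goes in and one saddle point comes out in each reaction. What is left of the last step once the standard state is set aside, about -0.3 in the first reaction and about -0.4 kcal/mol in the second, is the low modes' treatment after Grimme.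

With the two ring closures side by side, in the first reaction a hydrogen is among the atoms whose bonds form or break, in the second reaction none is; both start from one molecule and end as one; the two are paired because their electronic barriers lie within 5.0 kcal/mol, their heavy atoms within three, they share no molecule and are not of one class. The two barriers lie within 1.0 kcal/mol of each other at both ends of the series, in electronic energy and in free energy (low modes after Grimme, 1 M). Step by step, the first reaction's barrier less the second's changes by -1.0 with zero-point energy, by 0.0 on the way to enthalpy, by -0.3 on the way to free energy and by +0.2 kcal/mol in the last step: together -1.1 kcal/mol, from +0.1 kcal/mol in electronic energy to -1.0 kcal/mol in free energy (low modes after Grimme, 1 M); a plus raises the first reaction's barrier against the second's. The largest of the four parts is that of zero-point energy; that step leads in 74 of every 100 pairs of this kind (a hydrogen at the changing bonds in one reaction alone; both from one molecule to one) drawn as this one is, computed alike, in which one step leads at all. With zero-point energy the first reaction's barrier changes by -3.6 and the second reaction's by -2.6 kcal/mol: the lower step, by 1.0 kcal/mol, is the first reaction's. C12-H12, the bond that breaks, sits on the marked methyl group beside the quaternary carbon, and its carbon ends up in the new ring. The first reaction has nine modes above 2,500 cm-1 in the reactant and eight at the saddle point; the second has ten and ten; in both the first count equals the number of bonds to hydrogen atoms; the first reaction has one such mode fewer at its saddle point and one bond to hydrogen that breaks, C12-H12; the second reaction has none fewer and none that breaks. Split into bonds to hydrogen and everything else, of the two zero-point steps the modes above 2,500 cm-1 give -4.1 in the first reaction and +0.3 kcal/mol in the second, 4.4 kcal/mol apart, the lower in the first reaction; all other modes together give +0.5 in the first and -2.9 kcal/mol in the second. Between the aldehyde and the vinyl-bearing amine, as in 79 of 100 pairs of this kind, the reaction with a hydrogen among the atoms whose bonds form or break has the lower zero-point step; this share is counted over all pairs of the kind, and asks only which zero-point step is the lower. The modes above 2,500 cm-1 are the stretches of the bonds to hydrogen; in the first reaction the hydrogen whose bond breaks has no such stretch at the saddle point, and that stretch's zero-point energy comes off the barrier; of the 4.4 kcal/mol that the modes above 2,500 cm-1 put between the two zero-point steps, all other modes together take back 3.4 kcal/mol.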